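`C[C@@:2]1(c2ccoc2)[CH2:8][O:6][C:7]1=O`

C2 is a quaternary carbon. It bears a methyl group and a furan ring, and it is bonded to two further ring atoms: the methylene carbon C8 and the carbonyl carbon C7. The ring oxygen O6 links C8 to C7, which closes a four-membered ring, and C7 also carries the carbonyl oxygen outside that ring. The step as drawn is `C[C@@:2]1(c2ccoc2)[CH2:8][O:6][C:7]1=O>>C[C:2](c1ccoc1)=[C:7]=O.[CH2:8]=[O:6]`. C2-C8 and O6-C7 break, C2-C7 rises to a double bond, and C8-O6 rises to a double bond. As drawn, from left to right, this step is a [2+2] cycloreversion of a beta-lactone to a ketene and a carbonyl compound.

From these structures one would expect the step to trade single bonds of the ring for pi bonds at a net cost. The forecaster reasoned that the bonds lost would be strong and that the cumulated double bond of the ketene would be a poor replacement. The forecaster thought that conjugation of the furan ring with the ketene would trim that cost. The barrier should lie well above the reaction energy, and the forecaster pictured a twisted transition state to explain this. In that expected structure, C2-C8 would be largely broken while the carbon-oxygen bond lagged, leaving radical or cationic character on C2. The forecaster expected the furan ring and the methyl group to stabilise that character, and it reasoned that this would bring the barrier down.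

Unless something else is named, an energy here is an electronic energy at ωB97M-V/def2-TZVP on geometries from B3LYP-D3(BJ)/def2-SVP in the gas phase, and a barrier is counted from the reactant at its lowest located minimum. The calculation finds a barrier in electronic energy above the reactant at its lowest located minimum at ωB97M-V/def2-TZVP//B3LYP-D3(BJ)/def2-SVP in the gas phase that comes to 63.6 kcal/mol. The blind forecast of 52.0 kcal/mol for the barrier in electronic energy above the reactant at its lowest located minimum at ωB97M-V/def2-TZVP//B3LYP-D3(BJ)/def2-SVP in the gas phase was 11.6 kcal/mol too low.

Zero-point energy is the vibrational energy that a molecule retains even in its lowest vibrational state. With that term included, the step shows a barrier in electronic energy with zero-point energy above the reactant at its lowest located minimum at ωB97M-V/def2-TZVP//B3LYP-D3(BJ)/def2-SVP in the gas phase that comes to 59.8 kcal/mol. The next kind of energy is enthalpy. Here the saddle point stands at a barrier in enthalpy above the reactant at its lowest located minimum at ωB97M-V/def2-TZVP//B3LYP-D3(BJ)/def2-SVP in the gas phase that comes to 60.4 kcal/mol. Free energy follows, first with every mode treated as harmonic. For this treatment the step has a barrier in free energy (harmonic, 1 atm) above the reactant at its lowest located minimum at ωB97M-V/def2-TZVP//B3LYP-D3(BJ)/def2-SVP in the gas phase that comes to 59.1 kcal/mol. The low modes can also be handled separately. That gives a barrier in free energy (low modes after Grimme, 1 atm) above the reactant at its lowest located minimum at ωB97M-V/def2-TZVP//B3LYP-D3(BJ)/def2-SVP in the gas phase that comes to 59.3 kcal/mol. The last setting is the standard state, taken for each treatment in turn. The harmonic treatment gives a barrier in free energy (harmonic, 1 M) above the reactant at its lowest located minimum at ωB97M-V/def2-TZVP//B3LYP-D3(BJ)/def2-SVP in the gas phase that comes to 59.1 kcal/mol. The separate handling of the low modes gives a barrier in free energy (low modes after Grimme, 1 M) above the reactant at its lowest located minimum at ωB97M-V/def2-TZVP//B3LYP-D3(BJ)/def2-SVP in the gas phase that comes to 59.3 kcal/mol.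

The step leads to the ketene and formaldehyde. A first figure for this is a 31.5 kcal/mol reaction energy in electronic energy between the minima at the two ends of the path at B3LYP-D3(BJ)/def2-SVP in the gas phase. Beside it stands a 35.7 kcal/mol reaction energy in electronic energy between the minima at the two ends of the path at ωB97M-V/def2-TZVP//B3LYP-D3(BJ)/def2-SVP in the gas phase. The final figure is a 38.0 kcal/mol reaction energy in electronic energy between the separate, relaxed molecules of the two sides at ωB97M-V/def2-TZVP//B3LYP-D3(BJ)/def2-SVP in the gas phase. The blind forecast of 24.0 kcal/mol for the reaction energy in electronic energy between the separate, relaxed molecules of the two sides at ωB97M-V/def2-TZVP//B3LYP-D3(BJ)/def2-SVP in the gas phase was 14.0 kcal/mol too low.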